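Reading `CC(=O)O[C:2]1=[CH:7][S:8][C@H:3]1C>>CC(=O)O/[C:2]([CH:7]=[S:8])=[CH:3]\C` from left to right, S8-C3 has to break and no bond forms. The step drawn here, read from left to right, is a four-electron ring opening of a 2H-thiete. The reactant holds a four-membered ring with one sulfur atom in it. An acetoxy group stands on C2, a methyl group stands on C3, and C7 carries a hydrogen. As drawn, S8-C7 rises to a double bond, C2-C3 rises to a double bond, and C7-C2 drops to a single bond. How far has S8-C3 stretched at the saddle point? How much double-bond character has appeared in the neighbouring bonds by then? Does charge move between the two atoms that part, and in which direction?

Bond orders are Wiberg bond orders in the IAO basis and charges are IAO charges, at B3LYP-D3(BJ)/def2-SVP. The calculation has S8-C3 at 1.89 Å at the reactant end of the path and S8-C3 at 2.48 Å at the transition state. In terms of bond order, S8-C3 stands at 47% of its change in bond order. The saddle point itself has S8-C3 with a bond order of 0.57. Around the ring stand S8-C7 with a bond order of 1.36, C2-C3 with a bond order of 1.26 and C7-C2 with a bond order of 1.52. For the sulfur end of the parting bond, the charges are 0.09 e on S8 at the reactant end of the path and -0.06 e on S8 at the transition state. The carbon end has -0.14 e on C3 at the reactant end of the path and -0.04 e on C3 at the transition state. Where between reactant and product does this structure lie, and does the path pass through any separate stages? The saddle point is central, and along the path the bonds change in one stage.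

How high is the saddle point, then? Unless something else is named, an energy here is an electronic energy at ωB97M-V/def2-TZVP on geometries from B3LYP-D3(BJ)/def2-SVP in the gas phase and a barrier is counted from the reactant at its lowest located minimum. In the calculation, with the saddle point and the minima on both sides kept as optimised at B3LYP-D3(BJ)/def2-SVP, the barrier in electronic energy above the reactant at its lowest located minimum in the gas phase comes to 23.0 kcal/mol at B3LYP-D3(BJ)/def2-SVP, 22.5 kcal/mol at B3LYP-D3(BJ)/6-31G(d), 29.7 kcal/mol at M06-2X/def2-TZVP, 28.9 kcal/mol at ωB97X-D/def2-SVP and 29.6 kcal/mol at ωB97M-V/def2-TZVP. Does a continuum medium around the molecule move this barrier? Going from the gas phase to the SMD (solvation model based on density) continuum model of acetonitrile at B3LYP-D3(BJ)/def2-SVP, in electronic energy, lowers the barrier, counted from the reactant at its lowest located minimum, by 1.4 kcal/mol. With the second medium, going from the gas phase to the SMD (solvation model based on density) continuum model of toluene at B3LYP-D3(BJ)/def2-SVP, in electronic energy, moves the barrier, counted from the reactant at its lowest located minimum, by 0.7 kcal/mol: the two values count as about the same. Where, finally, does the step end? The calculation closes it with a reaction energy of -3.8 kcal/mol in electronic energy between the reactant and the product, each at its lowest located minimum at ωB97M-V/def2-TZVP//B3LYP-D3(BJ)/def2-SVP in the gas phase.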